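`CC(C)[C:8]#[N+:3][O-:4].FC(F)(F)[C:6]#[CH:1]>>CC(C)[c:8]1[n:3][o:4][cH:1][c:6]1C(F)(F)F`

`CC(C)[C:8]#[N+:3][O-:4].Br[C:6]#[CH:1]>>CC(C)[c:8]1[n:3][o:4][cH:1][c:6]1Br`

Each of the two reactions drawn here, read from left to right, is a 1,3-dipolar cycloaddition of a nitrile oxide to an alkyne.

Same in both the trifluoromethyl member and the bromo member: the nitrile oxide, with an isopropyl group on C8, a triple bond C8-N3, a formal plus charge on N3 and a formal minus charge on O4. Its partner in each case is a terminal alkyne with the triple bond C6-C1, where C1 carries a hydrogen and C6 carries the group that varies. Two bonds form in each reaction, C8-C6 and O4-C1: the carbon end of the nitrile oxide joins C6 and its oxygen end joins C1. No bond breaks as drawn; C8-N3 and C6-C1, each triple in the reactants, become ring bonds. The one change from member to member is the group on C6: a trifluoromethyl group, bonded through its carbon, in the trifluoromethyl member, and a bromine atom in the bromo member. Either group sits directly on a reacting atom, C6 being one end of the new bond C8-C6. Each product is an isoxazole, a five-membered ring running C8, N3, O4, C1, C6, with the isopropyl group on C8, hydrogen on C1 and the varied group on C6.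

The numbers compared are electronic energies in the gas phase; no structure is optimised anew for either level: the geometries are those of B3LYP-D3(BJ)/def2-SVP; which barrier is the lower is said only for gaps over 1.0 kcal/mol; the two barriers have the same kind of zero: the separated molecules.

At M06-2X/def2-TZVP, the trifluoromethyl member has a barrier of 12.5 kcal/mol and the bromo member one of 17.3 kcal/mol; the trifluoromethyl member's is the lower by 4.8 kcal/mol.

The trifluoromethyl member comes to a barrier of 9.5 kcal/mol at ωB97M-V/def2-TZVP, the bromo member to one of 14.1 kcal/mol; between the two lies a gap of 4.6 kcal/mol, the trifluoromethyl member being the lower.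

Going from M06-2X/def2-TZVP to ωB97M-V/def2-TZVP, the barrier of the trifluoromethyl member moves by -3.0 kcal/mol, that of the bromo member by -3.2 kcal/mol; the gap between the two, counted as the bromo member's barrier less the trifluoromethyl member's, changes from +4.8 kcal/mol to +4.6 kcal/mol, by 0.2 kcal/mol.

Taking the counted pairs of the class together, 343 pairs of 235 reactions, a barrier's move has a median size of 3.1 kcal/mol, a gap's move one of 0.2 kcal/mol, and eight of ten gaps move by no more than 0.5 kcal/mol; taken over the 170 pairs whose gap is called at M06-2X/def2-TZVP: the same order at ωB97M-V/def2-TZVP in 153, the other order in none, too close to call in 17; the class's count takes in this pair too.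

For a further pair of this class, carry the gap over from M06-2X/def2-TZVP to ωB97M-V/def2-TZVP unchanged and allow 0.5 kcal/mol, which covers eight cases of ten; a single barrier is another matter: its median move, 3.1 kcal/mol, is at least twice the gap's, 0.2 kcal/mol; these numbers leave aside how near either level comes to the truth.

Here the gap moves by 0.2 kcal/mol, which is within the allowance of 0.5 kcal/mol; the trifluoromethyl member has the lower barrier at M06-2X/def2-TZVP and at ωB97M-V/def2-TZVP alike: the order holds.

How often such an estimate holds was counted on some computed cases of the class; for further cases it may hold less often.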